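A: Take the step as drawn: `C/C(C#Cc1cc[c:2]([I:3])cc1)=C\CO/N=C1/CN2CC[C@H]1C2.[Cu:1]<-1(<-[n]2c(cccc2)-c2[n]1cccc2)[N:4]1C(=O)CCC1>>[Cu:1]<-1(<-[n]2c(cccc2)-c2cccc[n]12)([c:2]1ccc(C#C/C(=C/CO/N=C2\[C@H]3CCN(C2)C3)C)cc1)([N:4]1C(CCC1)=O)[I:3]`.

B: Start at the bicyclic amine. A ring carbon carries the oxime ether through a carbon-nitrogen double bond, and the oxygen of that ether leads through a methylene to an alkene.

A: The alkene then carries a methyl group and an alkyne, and the alkyne ends on a benzene ring, with C2 para to it and I3 on C2.

B: Past I3 comes the other partner, Cu1 with its ligands.

A: What does the metal hold?

B: In the starting complex Cu1 carries bipyridine and a deprotonated pyrrolidinone. The two drawn molecules form a single complex at the start. At the start the aryl halide lies beside the complex and is not bound to Cu1, so the barrier holds its whole approach.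

A: What kind of step is this?

B: What happens here is the cleavage of an aryl-halogen bond at a neutral copper complex, an oxidative addition.

A: As the drawing has it, Cu1-C2 and Cu1-I3 form while C2-I3 breaks.

B: OrbMol v2 (a neural network potential) produced the structures and energies. All three points were computed with paired spins, as a singlet.

A: The forecaster had the drawing, the kind of step, the method and a note on the starting form, but no number. The forecaster read the copper as an electron-rich centre, with the bipyridine and above all the anionic N4 pushing density onto it, and it took N4 as the donor that made oxidation feasible. It allowed bipyridine to accept some charge, yet it judged that the tightly held d-shell of copper resisted the trivalent state, and it therefore expected a substantial barrier and an uphill product. The forecaster judged the C2-I3 bond weak and polarisable, and it took the para alkyne as a mild withdrawer that helped electrons flow from the metal into the antibonding orbital of that bond. It gave the remote oxime ether and bicyclic amine almost no role beyond dispersion contacts that steadied the start and added a little to the barrier. It pictured a late saddle in which Cu1 held C2 and I3 at once, with Cu1-C2 almost formed. The product, it reasoned, gained strong bonds but paid for the oxidation and the lost carbon-iodine bond, and the polar saddle had no surroundings to stabilise it.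

B: What stands behind the computed energies?

A: OrbMol v2 imitates ωB97M-V/def2-TZVPD, and a small network taught at this level on like steps corrected the electronic energies. Zero-point energy is left out of the electronic energies. Barriers count from the starting minimum, in gas-phase electronic energy, where nothing else is named. The step passes through a saddle point 28.0 kcal/mol above the start in electronic energy. The barrier is counted from one conformer and arrangement of the partners, and a lower one may exist. For the barrier in electronic energy the guess, 28.0 kcal/mol, equals what was computed.

B: And in free energy?

A: The step carries an activation barrier of 25.2 kcal/mol in free energy (298 K, one atmosphere, Grimme's treatment of low modes). The thermal terms come from the potential without the correction.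

B: Where does it end?

A: The end lies 22.2 kcal/mol above the start in electronic energy. For the end minus the start in electronic energy the forecast was 14.0 kcal/mol, 8.2 kcal/mol too low. In free energy at 298 K the end lies at 18.9 kcal/mol against the start. That leaves a return barrier of 5.8 kcal/mol in electronic energy.

B: What did the bonds around the metal do?

A: At the saddle point Cu1-C2 is 2.06 Å, in the product form 1.90 Å. On Cu1-C2 at the saddle the forecaster said 2.02 Å, which is 0.04 Å too short. Cu1-I3 goes from 2.53 Å at the transition state to 2.49 Å in the product form. C2-I3 runs from 2.09 Å through 2.41 Å at the saddle point to 3.04 Å. For C2-I3 at the saddle point the forecast stood at 2.40 Å, 0.01 Å too short.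

B: And the remaining geometry at the metal?

A: The angle C2-Cu1-I3 passes from 62° at the transition state to 87° in the product form. The angle N4-Cu1-C2 runs from 94° at the transition state to 85° in the product form. Cu1-N4 is 1.97 Å at the transition state and 1.90 Å in the product form. The remaining steps of the cycle were not calculated. One nitrogen of the chelating ligand is held only loosely by copper once this step has ended.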